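`CC(=O)OCc1cccc(-[n:2]2[n:8][c:5](C)[o:6][c:3]2=O)c1`

C5-O6 and N2-C3 are the two bonds at issue in `CC(=O)OCc1cccc(-[n:2]2[n:8][c:5](C)[o:6][c:3]2=O)c1>>CC(=O)OCc1cccc([N-:2][N+:8]#[C:5]C)c1.O=[C:3]=[O:6]`.

The step drawn here, read from left to right, is a loss of carbon dioxide from a 1,3,4-oxadiazol-2(3H)-one to a nitrile imine.

What is the reactant? It is a five-membered ring whose atoms run N2, N8, C5, O6, C3, with C3 joined back to N2. N8 and C5 share a double bond, O6 is the ring oxygen between C5 and C3, and C3 is a carbonyl carbon with its second oxygen outside the ring.

What sits at the reacting atoms? C5 carries a methyl group. N2 carries a benzene ring, and meta to N2 on that ring stands a methylene carbon that bears an acetate ester through its oxygen. N8 and O6 carry no substituent.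

What do the broken bonds leave? C5-O6 breaks and N2-C3 breaks. The ring is cut at two places, and two molecules result. No bond forms between atoms that were unbonded in the reactant.

What is the smaller molecule? It holds C3, O6 and the carbonyl oxygen. C3-O6 rises to a double bond, and C3 is the carbon of carbon dioxide.

What is the larger one? It is an open chain that runs from the methyl group through C5, N8 and N2 to the benzene ring. C5-N8 is drawn double in the ring and triple in this product. N8 bears a formal positive charge and N2 a formal negative charge.

The level is B3LYP-D3(BJ)/def2-SVP throughout, and the kind of energy is electronic; each barrier stands above the reactant at its lowest located minimum; the geometries are those optimised in the gas phase, and a solvent model enters by single-point energies on them.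

The barrier of this step is 53.3 kcal/mol in the gas phase, 51.1 kcal/mol in a conductor-like polarizable continuum model of toluene: the change of medium shifts the barrier by -2.2 kcal/mol.

In the class as counted, 111 steps, the shifts centre on a median of -2.1 kcal/mol, with eight of ten inside -2.8 kcal/mol to -1.4 kcal/mol; this step belongs to those counted and lies within that span.

Where a further step of this class comes in, the barrier in the gas phase less 2.1 kcal/mol serves as the estimate of the one in the conductor-like model of toluene; the margin on that is 0.7 kcal/mol, the span's greatest distance from the median; the margin speaks of the shift alone and leaves open whether the continuum model is right.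

On the present step 53.3 kcal/mol less 2.1 kcal/mol comes out at 51.2 kcal/mol, and the calculation in the conductor-like model of toluene has 51.1 kcal/mol; the two lie 0.1 kcal/mol apart, inside the margin; with nothing taken off the gap would be 2.2 kcal/mol.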